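`F[C:1]([CH:4]=[CH2:8])=[CH2:2].C1CC1[CH:6]=[O:7]>>F[C:1]1=[CH:4][CH2:8][C@H:6](C2CC2)[O:7][CH2:2]1`

`C[C:1]([CH:4]=[CH2:8])=[CH2:2].C1CC1[CH:6]=[O:7]>>C[C:1]1=[CH:4][CH2:8][C@H:6](C2CC2)[O:7][CH2:2]1`

As drawn, from left to right, either reaction is a hetero-Diels-Alder reaction of a diene with a heterodienophile.

One group separates the two drawings: the fluoro member carries a fluorine atom on C1 of the diene, and the methyl member carries a methyl group there. The rest of the drawing is shared. The diene is an open chain of four carbons, C2, C1, C4 and C8, with double bonds at C1-C2 and C8-C4 and a methylene end at C2 and at C8. Its partner in both members is an aldehyde: the carbonyl carbon C6 is double-bonded to O7 and bears a cyclopropyl ring. Two bonds form, C8-C6 between carbon and carbon and C2-O7 between carbon and oxygen. C1-C2 drops to a single bond, C8-C4 drops to a single bond, C6-O7 drops to a single bond, and C4-C1 rises to a double bond. C1 belongs to neither forming bond; it is an inner carbon of the diene, directly bonded to C2, which forms the new bond to O7. Each product is a dihydropyran, a six-membered ring of O7, C2, C1, C4, C8 and C6, with the cyclopropyl ring on C6.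

A gap is called only where it is larger than 1.0 kcal/mol; either member's barrier starts from the separated molecules; every barrier below is an electronic energy in the gas phase; one set of geometries, from B3LYP-D3(BJ)/def2-SVP, serves both levels.

For the fluoro member the barrier at B3LYP/def2-SVP is 34.7 kcal/mol, for the methyl member it is 32.7 kcal/mol, a gap of 2.0 kcal/mol with the methyl member as the lower.

The fluoro member's barrier stands at 27.6 kcal/mol and the methyl member's at 25.4 kcal/mol at B3LYP-D3(BJ)/def2-SVP: the methyl member has the lower one, by 2.2 kcal/mol.

The fluoro member's barrier moves by -7.1 kcal/mol from B3LYP/def2-SVP to B3LYP-D3(BJ)/def2-SVP, the methyl member's by -7.3 kcal/mol; with its sign, as the methyl member's barrier less the fluoro member's, the gap reads -2.0 kcal/mol and then -2.2 kcal/mol: a move of 0.2 kcal/mol.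

Across 509 counted pairs of 516 reactions in this class, the sizes of the moves have these medians: 7.2 kcal/mol for a barrier, 0.3 kcal/mol for a gap; for eight of ten gaps the move is 0.8 kcal/mol or less; the order that is called at B3LYP/def2-SVP, in 349 pairs, stands at B3LYP-D3(BJ)/def2-SVP in 322, is turned round in 2 and is too close to call in 25; this pair is among those counted.

As for a further pair of this class, carry the gap over from B3LYP/def2-SVP to B3LYP-D3(BJ)/def2-SVP unchanged and allow 0.8 kcal/mol, which covers eight cases of ten; a barrier by itself moves by 7.2 kcal/mol in the median, at least twice as far as a gap (0.3 kcal/mol); the 0.8 kcal/mol comes from the spread of the gaps' moves and holds nothing of the error of either level.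

This pair's gap moves by 0.2 kcal/mol, within the 0.8 kcal/mol that eight of ten keep; the order of the two holds, with the methyl member the lower at B3LYP/def2-SVP as at B3LYP-D3(BJ)/def2-SVP.

How often such an estimate holds was counted on some computed cases of the class; for further cases it may hold less often.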